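`CC[n:7]1[n:3][c:6](-c2cccc(Cl)c2)[o:4][c:5]1=O`

Two bonds to track, C6-O4 and N7-C5, and this is the whole step as drawn: `CC[n:7]1[n:3][c:6](-c2cccc(Cl)c2)[o:4][c:5]1=O>>CC[N-:7][N+:3]#[C:6]c1cccc(Cl)c1.O=[C:5]=[O:4]`.

The reactant is a neutral five-membered ring that holds two nitrogens side by side, two carbons and one oxygen. On the right of the arrow stand an open chain with two formal charges and a small neutral molecule.

The step drawn here, read from left to right, is a loss of carbon dioxide from a 1,3,4-oxadiazol-2(3H)-one to a nitrile imine.

Reading the labels round the ring: N7 is bonded to N3 and C5, N3 to C6, C6 to O4, and O4 back to C5. C5 also carries a doubly bonded oxygen outside the ring, so it is the carbonyl carbon, flanked by N7 and O4. C6-O4 and N7-C5 both break in this one step, and no bond forms between atoms that were apart.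

Cutting those two bonds divides the ring into two pieces. One piece is C5 with O4 and the outer oxygen, and it leaves as carbon dioxide. The other piece is the chain of C6, N3 and N7, which becomes the nitrile imine. C5-O4 is a single bond in the ring and rises to a double bond in carbon dioxide. C6-N3, the double bond of the ring, rises to a triple bond in the nitrile imine.

Now for what each reacting atom bears. N7 carries an ethyl group, attached through its methylene carbon, and keeps it through the step. C6 carries a phenyl ring with a chlorine meta to the point of attachment, and this aryl group stays on C6. N3 bears no substituent, in the ring or in the chain, and O4 bears none either. C5 bears the outer oxygen and nothing else.

The formal charges appear on the right side alone: N7 is drawn with a negative charge and N3 with a positive one. These two charges sit on adjacent atoms, and the finished chain reads aryl group, C6, N3, N7, ethyl group.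

How far a bond has come means the share that it has made of its change in Wiberg bond order between the path's two ends; energies are electronic, at B3LYP-D3(BJ)/def2-SVP, in the gas phase, counted from the minimum at the reactant end of the path. 55.1 kcal/mol is the barrier, +42.7 kcal/mol the reaction energy. The saddle point in numbers: C6-O4 2.47 Å (bond order 0.12) and N7-C5 1.66 Å (bond order 0.62). The 98 steps of its class, computed alike, have a median of 69% for how far the two breaking bonds have come at the saddle point, and eight of ten lie between 68% and 70%; here it is 68% on the mean: this step lies at the lower edge of that span, within a point of its end. Up to a reaction energy of +38.4 kcal/mol, their median, these steps make up the less uphill half, with saddle points at a median of 70%; the other half at 68%: 2 points apart, the less uphill half the further along, but step by step the tie is weak (a correlation of -0.44 between reaction energy and progress; short of -0.50): in this class the two halves do not part clearly; this step is of the more uphill half. From class to class: of the 167 classes computed alike, the third whose median reaction energies are the most downhill (-107.9 kcal/mol to -35.0 kcal/mol) has its classes' saddle points at a median of 26%, the middle third 39%, the third at the uphill end (-7.8 kcal/mol to +38.4 kcal/mol) 51%; this step's class, at +38.4 kcal/mol, is of the last third; for related steps textbooks know this direction, the more downhill the earlier the saddle point, as the Hammond postulate; inside this step's own class, as said, the halves do not show it. Of every 100 steps of this step's class 99 have the bond in C6-O4's place further along at the saddle point, 0 the one in N7-C5's place, and in 1 the two are level or no call can be made; in this step C6-O4 is the further along. In this step's class the bonds have come within one point of the class's median in eight of ten or more of the steps: so much to allow for on a next step of the class.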